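`C/[C:7](N)=[C:6](\O)[CH:5]=[O:3]`

Which bonds have to be made and broken among C7, C6, C5 and O3 in `C/[C:7](N)=[C:6](\O)[CH:5]=[O:3]>>C[C@@:7]1(N)[O:3][CH:5]=[C:6]1O`? In this step a carbon-oxygen bond forms, a carbon-carbon single bond becomes a double bond, a carbon-carbon double bond becomes a single bond and a carbon-oxygen double bond becomes a single bond; the steps of its class, steps that start from one molecule, taken from a public data set and computed anew, all share this pattern of bonds between the same elements. Membership goes by the changing bonds and by which of them share an atom, not by what else the molecule bears; the largest member has 9 non-hydrogen atoms.

What are you looking at in the reactant? It is an open chain of four carbons, with a methyl group at one end and an aldehyde group at the other. C7 carries that methyl group and an amino group, and a double bond joins it to C6. C6 carries a hydroxyl group, and a single bond joins it to C5. C5 carries one hydrogen and a double bond to O3. Which atoms have to meet? C7 and O3, the two ends of the stretch that runs C7, C6, C5, O3. The C7-O3 bond forms. C6-C7 drops to a single bond, C6-C5 rises to a double bond, and C5-O3 drops to a single bond.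

And what do you get? A ring of four atoms, with O3 now a ring oxygen between C7 and C5, and the ring's double bond between C5 and C6. C7 is now a stereocentre, bearing the methyl group, the amino group, O3 and C6. C6 now bears its hydroxyl group on that new double bond, and C5 its hydrogen.

Barriers from the minimum at the reactant end of the path, in electronic energy, in the gas phase, on geometries optimised at B3LYP-D3(BJ)/def2-SVP. Between M06-2X/def2-TZVP and ωB97M-V/def2-TZVP this step's barrier moves by -2.7 kcal/mol: from 48.4 kcal/mol to 45.7 kcal/mol. The 123 steps of its class computed alike show -2.5 kcal/mol in the median for that change, eight of ten between -3.0 kcal/mol and -2.0 kcal/mol: this step lies inside that span. The rule to carry over to a next step of this class computed alike: barrier at M06-2X/def2-TZVP plus the class's median gives the barrier at ωB97M-V/def2-TZVP, within 0.5 kcal/mol for eight of ten or more of the steps counted. If nothing is added, this step's barrier at M06-2X/def2-TZVP is 2.7 kcal/mol off the one at ωB97M-V/def2-TZVP; with the median added the sum reads 45.9 kcal/mol and misses by 0.2 kcal/mol: within the allowance. This step is itself among the 123 steps counted.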